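I start with what is drawn. The reactant is `OCC[C@@H:5]1[O:7][CH2:4]1`, a three-membered ring made of C5, O7 and C4. C5 carries a two-carbon chain that ends in a hydroxyl group. C4 is the ring's methylene end and holds H4. O7 bridges the two carbons.

Now the product, `OCC[CH2:5][O+:7]=[CH-:4]`. The ring is gone. C5-C4 breaks. C4-H4 breaks and C5-H4 forms, so H4 moves from one ring carbon to its neighbour. C4 keeps one hydrogen and its link to O7, and it is drawn with a negative formal charge beside a positive O7. C4-O7 rises to a double bond. The three atoms C4, H4 and C5 make the small ring of the transition state. There is no second molecule; everything happens inside one.

What would one expect from the structures alone? The forecaster reasoned that a ring carbon-carbon bond is traded for a divalent carbon, and that opening the ring should pay back too little of that cost. It reasoned that the step should therefore run against a steep energy rise, so the transition state should be late and look like the open product with the hydrogen already over. The forecaster thought that the alkyl chain on C5 would support positive character there. It expected the ring bond to stretch ahead of the hydrogen shift, with H4 crossing only afterwards. The forecaster pictured two stages through a single transition state. It guessed a very large barrier.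

I need conventions before any number. On energies: unless something else is named, an energy here is an electronic energy at B3LYP-D3(BJ)/def2-SVP in the gas phase, and a barrier is counted from the minimum at the reactant end of the path. On bonding: the bond orders are of Wiberg's kind, in the IAO basis and the charges are IAO charges.

Now I walk the path from the reactant end. I watch three things: the ring bond, the old bond to H4, and the new contact of H4 with C5. The calculation finds that at 26% of the stretch of the path in which the bonds change the electronic energy at B3LYP-D3(BJ)/def2-SVP in the gas phase is 67.2 kcal/mol above the minimum at the reactant end of the path, with C5-H4 at 1.55 Å (bond order 0.15), C4-H4 at 1.16 Å (0.77), C5-C4 at 1.80 Å (0.76).

Next I ask where the top is. The calculation places it so: the transition state comes at 62% of the stretch of the path in which the bonds change. On its position, the blind forecast that the transition state would be late holds: judged by how far the bond changes have come, the transition state is late.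

How high is it? For the top of the path the calculation gives a barrier of 80.6 kcal/mol in electronic energy above the minimum at the reactant end of the path at B3LYP-D3(BJ)/def2-SVP in the gas phase. With the second method on the same geometry it gives a barrier of 78.3 kcal/mol in electronic energy above the minimum at the reactant end of the path at ωB97M-V/def2-TZVP//B3LYP-D3(BJ)/def2-SVP in the gas phase. On the height, the blind forecast of 70.0 kcal/mol for the barrier in electronic energy above the minimum at the reactant end of the path at B3LYP-D3(BJ)/def2-SVP in the gas phase came out 10.6 kcal/mol too low.

Now the sequence. Where does each bond pass its midpoint? For the ring bond, C5-C4 reaches half of its change at 44% of the stretch of the path in which the bonds change. For the new bond to hydrogen, C5-H4 reaches half of its change at 45% of that stretch. On the sequence, the blind forecast that C5-C4 would change before C5-H4 along the path stays open: the calculation does not settle it. On the form of the path, the forecast that the path would run in two stages does not hold: along the path the bonds change in one stage.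

Last I look near the product end, at the same three distances, to see where H4 sits and what is left between the two carbons. The calculation finds that at 96% of the stretch of the path in which the bonds change the electronic energy at B3LYP-D3(BJ)/def2-SVP in the gas phase is 77.2 kcal/mol above the minimum at the reactant end of the path, with C5-H4 at 1.11 Å (bond order 0.89), C4-H4 at 1.95 Å (0.04), C5-C4 at 2.07 Å (0.15).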